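Start with the drawing, `CO[C:8](=[CH2:7])[O:1][CH2:5][C:9](c1ccc(C#N)cc1)=[CH2:2]>>CO[C:8]([CH2:7][CH2:2][C:9](c1ccc(C#N)cc1)=[CH2:5])=[O:1]`, and ask which groups sit on the reacting atoms. C8 carries a methoxy group and O1, and it is double-bonded to the methylene end C7. O1 links C8 to C5, a methylene group whose other neighbour is C9. C9 carries a para-cyanophenyl ring and is double-bonded to a second methylene end, C2.

What has to happen? Compare the two sides of the arrow: C7-C2 forms and O1-C5 breaks. C8-O1 rises to a double bond and C5-C9 rises to a double bond, while C7-C8 drops to a single bond and C9-C2 drops to a single bond. The methoxy group stays on C8, now part of an ester group, and the ring stays on C9. As drawn, from left to right, this step is a Claisen-type [3,3]-sigmatropic rearrangement of an allyl vinyl or allyl aryl ether, sulfide or amine.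

Where was the geometry found? The saddle point and the minima on both sides were optimised at B3LYP-D3(BJ)/def2-SVP, in gas phase, and every other level you meet in this case is a single point on those structures. At that saddle point the reacting atoms form a ring of six atoms, in a chair.

So you have two questions. How high is the barrier at the geometry's own level, and how far does the number differ from level to level? Unless something else is named, barriers are counted from the reactant at its lowest located minimum and given in electronic energy, in the gas phase, at B3LYP-D3(BJ)/def2-SVP. The step has an 18.3 kcal/mol barrier in electronic energy above the reactant at its lowest located minimum at B3LYP-D3(BJ)/def2-SVP in the gas phase. For the two ends of the step, you get a reaction energy that comes to -36.0 kcal/mol in electronic energy between the reactant and the product, each at its lowest located minimum at B3LYP-D3(BJ)/def2-SVP in the gas phase. And the dispersion term? At B3LYP-D3(BJ)/def2-SVP, in electronic energy, the D3(BJ) dispersion term lowers the barrier, counted from the reactant at its lowest located minimum, by 1.7 kcal/mol.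

Now leave that term out and keep the basis set. The step then has a 20.0 kcal/mol barrier in electronic energy above the reactant at its lowest located minimum at B3LYP/def2-SVP//B3LYP-D3(BJ)/def2-SVP in the gas phase. Its two ends are separated by a reaction energy that comes to -35.2 kcal/mol in electronic energy between the reactant and the product, each at its lowest located minimum at B3LYP/def2-SVP//B3LYP-D3(BJ)/def2-SVP in the gas phase.

What about another basis set with the same functional? The calculation gives a 17.8 kcal/mol barrier in electronic energy above the reactant at its lowest located minimum at B3LYP/6-31G(d)//B3LYP-D3(BJ)/def2-SVP in the gas phase. Alongside it stands a reaction energy that comes to -36.6 kcal/mol in electronic energy between the reactant and the product, each at its lowest located minimum at B3LYP/6-31G(d)//B3LYP-D3(BJ)/def2-SVP in the gas phase. From B3LYP-D3(BJ)/def2-SVP to B3LYP/6-31G(d)//B3LYP-D3(BJ)/def2-SVP the barrier, counted from the reactant at its lowest located minimum, moves by 0.5 kcal/mol: the two values count as about the same; both barriers are in electronic energy in the gas phase.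

Keep that basis set and change the functional. Now you read a 22.2 kcal/mol barrier in electronic energy above the reactant at its lowest located minimum at M06-2X/6-31G(d)//B3LYP-D3(BJ)/def2-SVP in the gas phase. The two ends of the step come with a reaction energy that comes to -35.2 kcal/mol in electronic energy between the reactant and the product, each at its lowest located minimum at M06-2X/6-31G(d)//B3LYP-D3(BJ)/def2-SVP in the gas phase. From B3LYP-D3(BJ)/def2-SVP to M06-2X/6-31G(d)//B3LYP-D3(BJ)/def2-SVP the barrier, counted from the reactant at its lowest located minimum, rises by 3.9 kcal/mol; both barriers are in electronic energy in the gas phase.

One level remains, and it returns to the basis set you started with. Here the step has a 23.8 kcal/mol barrier in electronic energy above the reactant at its lowest located minimum at ωB97X-D/def2-SVP//B3LYP-D3(BJ)/def2-SVP in the gas phase. Its ends are separated by a reaction energy that comes to -38.0 kcal/mol in electronic energy between the reactant and the product, each at its lowest located minimum at ωB97X-D/def2-SVP//B3LYP-D3(BJ)/def2-SVP in the gas phase. From B3LYP-D3(BJ)/def2-SVP to ωB97X-D/def2-SVP//B3LYP-D3(BJ)/def2-SVP the barrier, counted from the reactant at its lowest located minimum, rises by 5.5 kcal/mol; both barriers are in electronic energy in the gas phase.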